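Seeing `CC(=O)[N-:2][N+:4](C)=[CH2:5].C/[CH:3]=[CH:9]\C=O>>CC(=O)[N:2]1[N:4](C)[CH2:5][C@H:9](C=O)[C@@H:3]1C`, the forecaster thought C5 would be the polarizable end of the dipole and would attack C9. The step drawn here, read from left to right, is a 1,3-dipolar cycloaddition of an azomethine imine to an alkene. Partner A is `[CH2:5]=[N+:4](C)[N-:2]C(C)=O`, which bears N2, N4 and C5, and partner B is `C/[CH:3]=[CH:9]\C=O`, which bears C3 and C9.

Note to self: the drawing comes before any numbers. N2 carries the acetyl group and the formal negative charge. N4 carries a methyl group and the formal positive charge, and it is double-bonded to C5, the methylene end. C5 has two hydrogens, while C9 and C3 have one each. On the other partner, C9 bears the formyl group and C3 bears a methyl group, and the two groups are cis across the double bond C9-C3. Two bonds form, C5-C9 and N2-C3. C5-N4 and C9-C3 each drop to a single bond. The product `CC(=O)[N:2]1[C@@H:3](C)[C@@H:9](C=O)[CH2:5][N:4]1C` is a five-membered ring with its two nitrogens adjacent. Going round that ring, the atoms run N2, N4, C5, C9, C3. N2 keeps the acetyl group, N4 keeps its methyl group, C9 keeps the formyl group and C3 keeps its methyl group, so the ring carries all four substituents.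

Back to the forecast. The forecaster assumed that the acetyl group would delocalize the charge on N2. It reasoned that N2 would then be the less reactive end of the dipole. The methyl group on C3 should add resistance at N2-C3 and push that distance longer. The forecaster expected both new bonds to be still long at the saddle point, with N2-C3 the longer of the two. The forecaster reasoned that acetyl stabilization of the dipole would raise the barrier somewhat. The forecaster concluded that the position would be central because C5 and C9 should already show pyramidalization.

Now the calculation. What follows is electronic energy at ωB97M-V/def2-TZVP on geometries from B3LYP-D3(BJ)/def2-SVP in the gas phase, with each barrier counted from the complex of the two partners, wherever nothing else is named. How high is the climb? The step costs an 8.5 kcal/mol barrier at ωB97M-V/def2-TZVP//B3LYP-D3(BJ)/def2-SVP in the gas phase, in electronic energy, above the complex of the two partners. The blind forecast of 15.0 kcal/mol for the barrier in electronic energy above the complex of the two partners at ωB97M-V/def2-TZVP//B3LYP-D3(BJ)/def2-SVP in the gas phase was 6.5 kcal/mol too high. The saddle point has a single imaginary frequency of 279i cm-1, and the path runs in one stage. For the step as a whole the calculation gives a -36.3 kcal/mol reaction energy at ωB97M-V/def2-TZVP//B3LYP-D3(BJ)/def2-SVP in the gas phase, in electronic energy, between the minima at the two ends of the path.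

Geometry next. This transition state is endo, with the formyl group s-cis to the double bond C9-C3. The optimised structure has a C5-C9 distance of 2.42 Å at the transition state. The forecast of 2.20 Å for C5-C9 was 0.22 Å too short. The other forming bond shows an N2-C3 distance of 2.07 Å. The forecast of 2.50 Å for N2-C3 was 0.43 Å too long. For comparison, the ring has a C5-C9 distance of 1.57 Å at the product end of the path and an N2-C3 distance of 1.48 Å.

Then the electrons. Charges are IAO charges and bond orders are Wiberg bond orders in the IAO basis, at B3LYP-D3(BJ)/def2-SVP. Partner A has given up 0.15 e of charge at the transition state, and partner B has taken up 0.15 e of charge at the transition state. On the orbital side, the gap from the HOMO of partner B to the LUMO of partner A at B3LYP-D3(BJ)/def2-SVP, 5.2 eV, is larger than the gap from the HOMO of partner A to the LUMO of partner B at B3LYP-D3(BJ)/def2-SVP, 4.2 eV. Deforming the partners has a price: the electronic distortion energy of partner A at B3LYP-D3(BJ)/def2-SVP in the gas phase, 11.3 kcal/mol, is larger than that of partner B, 9.9 kcal/mol. Against that stands an electronic interaction energy of -20.3 kcal/mol between the two distorted partners at the transition state at B3LYP-D3(BJ)/def2-SVP in the gas phase.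

Remaining question: how far have the bonds come? The two forming bonds carry a bond order of 0.24 for C5-C9 at the transition state and a bond order of 0.40 for N2-C3. The old double bonds stand at a bond order of 1.50 for C5-N4 and a bond order of 1.40 for C9-C3. C5-C9 has covered 25% of the way to its product bond order, and N2-C3 has covered 41% of the way to its product bond order. On average the two forming bonds stand at 33% of their change in bond order, with a synchronicity of 0.75 at the transition state. The blind forecast that the transition state would be central does not hold: the saddle point is early.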